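I start with what the forecaster could see. It had the structures, the bonds that change, the level and the medium. It had no number from the calculation: no energy, no length, no bond order. I take the same seat and write the step down as drawn, which is `C=C[C:3](C(=O)OC)=[N+:7]=[N-:4].c1cc(C[C:9]#[CH:1])co1>>C=C[C@@:3]1(C(=O)OC)[N:7]=[N:4][CH:1]=[C:9]1Cc1ccoc1`.

As drawn, from left to right, this step is a 1,3-dipolar cycloaddition of a diazo compound to an alkyne.

Partner A is `C=C[C:3](=[N+:7]=[N-:4])C(=O)OC`, which bears C3, N4 and N7, and partner B is `[CH:1]#[C:9]Cc1ccoc1`, which bears C1 and C9.

Now I read the drawing. C3 carries a vinyl group and a methyl ester group, and it is bonded to N7, which is bonded to the terminal N4. On the other partner, C1 is the terminal alkyne carbon with its hydrogen. C9 is the internal alkyne carbon, joined through a methylene group to a furan ring. Two bonds form: C3-C9 and N4-C1. That closes a ring of five atoms: C3, N7, N4, C1 and C9. In the product C3 bears the vinyl group, the ester group, N7 and C9, so it is a quaternary centre. C3-N7 drops to a single bond. C9-C1 is drawn as a double bond in the product.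

Next I follow the forecaster. The forecaster reasoned that the ester and vinyl groups spread the negative character of C3. The forecaster judged the alkyne to be essentially unactivated. The forecaster reasoned that a stabilised dipole meeting such an alkyne should push the barrier above the complex upward. The forecaster thought that the carbon end of the dipole should lead. It reasoned that C9 was the more substituted alkyne carbon and slightly more electron-poor than C1. The forecaster expected C3-C9 to be the noticeably shorter distance at the transition state and N4-C1 the longer one. The forecaster judged that both forming bonds were still far from their final lengths and that the ring was not yet planar; it concluded that the transition state should sit in the central region.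

Now I turn to the calculation and take one question at a time. How many stages does the path have? The path has a single stage, and its saddle point has a single imaginary frequency of 461i cm-1. I commit to that single structure and measure it.

The optimised structure has C3-C9 measuring 2.33 Å at the transition state. The forecast of 2.25 Å for C3-C9 turned out 0.08 Å too short, which counts as a hit.

I move to the other forming bond, where the same structure has N4-C1 measuring 2.09 Å. The forecast of 2.50 Å for N4-C1 turned out 0.41 Å too long.

For scale, I note C3-C9 measuring 1.52 Å at the product end of the path and N4-C1 measuring 1.42 Å.

Lengths alone leave me short of an answer, so I need bond orders. The charges are IAO charges and the bond orders are of Wiberg's kind, in the IAO basis, at B3LYP-D3(BJ)/def2-SVP. The saddle point carries a C3-C9 bond order of 0.26 at the transition state and an N4-C1 bond order of 0.37. The bonds of the two partners stand at a C3-N7 bond order of 1.19, a C9-C1 bond order of 2.48 and an N7-N4 bond order of 2.27.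

How far along is that? C3-C9 has covered 28% of the way to its product bond order, and N4-C1 has covered 33% of the way to its product bond order. The forecast that the carbon end would lead, with C3-C9 the shorter distance, does not hold: N4-C1 is shorter and slightly further along. On average the two forming bonds stand at 30% of their change in bond order. The same structure has a synchronicity of 0.91 at the transition state.

On the look of the saddle point, the blind forecast that the transition state would be central does not hold: the saddle point is early.

I check the electrons next, starting with the separated partners. Partner A has the HOMO of partner A at -6.1 eV at B3LYP-D3(BJ)/def2-SVP and the LUMO of partner A at -2.1 eV at B3LYP-D3(BJ)/def2-SVP. Partner B has the HOMO of partner B at -6.3 eV at B3LYP-D3(BJ)/def2-SVP and the LUMO of partner B at 0.2 eV at B3LYP-D3(BJ)/def2-SVP. The gap from the HOMO of partner B to the LUMO of partner A at B3LYP-D3(BJ)/def2-SVP, 4.3 eV, is smaller than the gap from the HOMO of partner A to the LUMO of partner B at B3LYP-D3(BJ)/def2-SVP, 6.4 eV. At the saddle point I read a net charge of 0.02 e on partner A at the transition state and a net charge of -0.02 e on partner B at the transition state.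

That leaves the energies, and I fix the convention now. The setting, unless another is named: electronic energy with zero-point energy, ωB97M-V/def2-TZVP//B3LYP-D3(BJ)/def2-SVP, the gas phase, with a barrier measured from the complex of the two partners. I take the whole step first, which comes to a -31.8 kcal/mol reaction energy in electronic energy with zero-point energy between the minima at the two ends of the path at ωB97M-V/def2-TZVP//B3LYP-D3(BJ)/def2-SVP in the gas phase.

Then I split the cost of reaching the saddle point between the partners. The 22.9 kcal/mol of electronic energy to distort partner A, the 12.5 kcal/mol of electronic energy to distort partner B and the electronic interaction energy of -20.8 kcal/mol between them add up to the barrier of 14.6 kcal/mol in electronic energy above the separated molecules at B3LYP-D3(BJ)/def2-SVP in the gas phase.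

One height remains, the climb from the complex. The calculation arrives at a barrier that comes to 27.8 kcal/mol in electronic energy with zero-point energy above the complex of the two partners at ωB97M-V/def2-TZVP//B3LYP-D3(BJ)/def2-SVP in the gas phase. The blind forecast of 19.0 kcal/mol for the barrier in electronic energy with zero-point energy above the complex of the two partners at ωB97M-V/def2-TZVP//B3LYP-D3(BJ)/def2-SVP in the gas phase turned out 8.8 kcal/mol too low.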